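The forecaster saw `C/[CH:3]=[CH:2]\[CH3:7].C/[CH:1]=[N:4]/O>>C[CH:3]([CH:2]=[CH2:7])[CH:1](C)[NH:4]O`. The forecaster thought of a thermal ene reaction at once. I take that drawing as my start and read it atom by atom. Partner A is `C/[CH:3]=[CH:2]\[CH3:7]`, which bears C2, C3, H7 and C7, and partner B is `C/[CH:1]=[N:4]/O`, which bears C1 and N4. In partner A, C2 and C3 share the double bond. C3 carries a methyl group. C2 carries C7, a methyl carbon, and H7 sits on C7. In partner B, C1 and N4 share the double bond. C1 carries a methyl group and N4 carries a hydroxyl group.

I commit to the bookkeeping now. C1-C3 forms. N4-H7 forms. C7-H7 breaks. C2-C3 drops to a single bond. C7-C2 rises to a double bond. C1-N4 drops to a single bond. That closes the count: two bonds form, one breaks, three change order. The reacting atoms C3, C2, C7, H7, N4 and C1 form a ring of six atoms at the transition state.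

Now I follow the forecaster's reasoning. The forecaster judged the carbon-nitrogen double bond of partner B a weak acceptor. It reasoned that a methyl on C1 and a hydroxyl on N4 would activate that bond only modestly. It thought that the barrier should resemble those of unactivated ene reactions. It assumed that the strong new N4-H7 bond would help somewhat, and that the lone pair on N4 would help as well. It guessed a number for the barrier from these thoughts.

The forecaster pictured C1-C3 at the transition state as appreciably longer than a full bond. It expected C7-H7 to be stretched and H7 to stand between C7 and N4. It guessed a length for each of those two carbon bonds. The forecaster assumed that the reaction would be only mildly exothermic. It reasoned that the bonds would be partly formed and partly broken in a balanced manner. It concluded that the transition state should be central.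

I leave the forecast there and open the calculation. The level is B3LYP-D3(BJ)/def2-SVP in the gas phase and the energies are given in electronic energy, unless something else is named; a barrier is counted from the separated molecules. The climb comes first. I write down a 35.9 kcal/mol barrier in electronic energy above the separated molecules at M06-2X/def2-TZVP//B3LYP-D3(BJ)/def2-SVP in the gas phase. Beside it I write a 37.6 kcal/mol barrier in electronic energy above the separated molecules at ωB97M-V/def2-TZVP//B3LYP-D3(BJ)/def2-SVP in the gas phase. Next I break the climb into what each partner pays and what the two get back. The 39.7 kcal/mol of electronic energy to distort partner A, the 11.8 kcal/mol of electronic energy to distort partner B and the electronic interaction energy of -21.2 kcal/mol between them add up to the barrier of 30.3 kcal/mol in electronic energy above the separated molecules at B3LYP-D3(BJ)/def2-SVP in the gas phase. The blind forecast of 31.0 kcal/mol for the barrier in electronic energy above the separated molecules at B3LYP-D3(BJ)/def2-SVP in the gas phase lies 0.7 kcal/mol over the calculated value and counts as a hit.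

Then the geometry, one bond at a time. I begin with the new carbon-carbon bond. I set C1-C3 at 1.57 Å at the product end of the path beside C1-C3 at 2.16 Å at the transition state. The forecast of 2.15 Å for C1-C3 is 0.01 Å shorter than the calculated value and counts as a hit. The next bond to ask about is the one that breaks. I hold C7-H7 at 1.10 Å at the reactant end of the path against C7-H7 at 1.40 Å at the transition state. The forecast of 1.35 Å for C7-H7 is 0.05 Å shorter than the calculated value and counts as a hit. The hydrogen lands on nitrogen. The optimised structure has N4-H7 at 1.31 Å, and I note N4-H7 at 1.02 Å at the product end of the path next to it.

I commit to bond orders now. The charges are IAO charges and the bond orders are of Wiberg's kind, in the IAO basis. The three bonds that form or break carry a C1-C3 bond order of 0.40 at the transition state, an N4-H7 bond order of 0.47 and a C7-H7 bond order of 0.42. The other three bonds carry a C2-C3 bond order of 1.44, a C7-C2 bond order of 1.38 and a C1-N4 bond order of 1.41. I turn these into progress, bond by bond. C1-C3 has made 42% of its change in bond order. N4-H7 has made 52% of its change in bond order. C7-H7 has made 56% of its change in bond order, and C7-H7 and N4-H7 are about equally far along at the transition state. The three forming and breaking bonds have made 50% of their change in bond order on average at the transition state. That leaves the position of the transition state on the path. The blind forecast that the transition state would be central holds: the transition state is central.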